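Student: In `[H]/N=[C:2]1\[O:3][CH:5]=CC[N:8]1C>>C[N:8]1CC=[CH:5]1.N=[C:2]=[O:3]`, which bonds have to change, and how far has each come at the saddle point?

Tutor: Read the drawing before anything else. The reactant `[H]/N=[C:2]1\[O:3][CH:5]=CC[N:8]1C` is a six-membered ring. C2 sits between the ring oxygen O3 and the ring nitrogen N8, and it also carries an imino group outside the ring. N8 bears a methyl group and a ring methylene. O3 is bonded to C5, which is one end of the ring's carbon-carbon double bond. The products are the four-membered ring `CN1C=CC1` and the small molecule `N=C=O`.

Set the two sides next to each other and the list of changes can be read off. The new bond N8-C5 forms. The bond C5-O3 breaks. The bond N8-C2 breaks as well. The drawing shows C2-O3 single in the reactant and double in the product, so C2-O3 rises to a double bond. The four reacting atoms C2, O3, C5 and N8 make a ring of four at the saddle point.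

What would one anticipate from the structures alone? A forecaster who saw only the drawings expected the bond changes to be uneven. The forecaster reasoned that N8-C2 would give up little and win much by breaking, since C2 could then straighten toward the cumulated product. It reasoned that N8 would still be tied up with C2 and would have to reach a vinylic carbon on the other side of the ring. The forecaster concluded that N8-C2 should be strongly stretched, and that N8-C5 should be only partly made. It expected a costly step, because the small unsaturated nitrogen ring was thought to be an unhappy product.

Now the saddle point itself. The calculated geometry has N8-C5 at 1.91 Å and C5-O3 at 1.84 Å and N8-C2 at 1.46 Å at the transition state. For the new bond, the forecast of 2.00 Å for N8-C5 came out 0.09 Å too long, which counts as a hit. For the nitrogen-carbon bond that has to go, the forecast of 2.05 Å for N8-C2 came out 0.59 Å too long.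

Lengths alone do not tell how far a bond has changed, and a second measure is needed: by bond order is meant the Wiberg bond order in the IAO basis, by charge the IAO charge, at B3LYP-D3(BJ)/def2-SVP on the data set's geometries. On the new bond, N8-C5 stands at 46% of its change in bond order at the transition state, and on the carbon-oxygen bond, C5-O3 stands at 53% of its change in bond order. On the remaining one, N8-C2 stands at 21% of its change in bond order. The calculation also finds that at the transition state, N8-C2 is less advanced than C5-O3, because the bond order of C5-O3 at the transition state, 0.49, is smaller than that of N8-C2, 0.91. On which of the two nitrogen bonds is further along: the blind forecast that N8-C2 would be further along than N8-C5 at the transition state does not hold: at the transition state, N8-C5 is further along than N8-C2. The oxygen's other bond shows a C2-O3 bond order of 1.23 at the transition state. Over the whole set, the three forming and breaking bonds have made 40% of their change in bond order on average, and this is a central transition state.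

Only now does the question of height make sense. A word on conventions: what follows is electronic energy at B3LYP-D3/TZVP in the gas phase wherever nothing else is named, with each barrier counted from the reactant as the data set optimised it on its own. The energies are the RGD1 data set's own, at B3LYP-D3/TZVP; the set assigned the saddle point to this reaction with a trained classifier and reports no path followed from it at a DFT level; bond orders and charges are ours, at B3LYP-D3(BJ)/def2-SVP on the data set's geometries. The calculation gives a 71.2 kcal/mol barrier in electronic energy at B3LYP-D3/TZVP in the gas phase (above the reactant as the data set optimised it on its own). On that number, the blind forecast of 58.0 kcal/mol for the barrier in electronic energy at B3LYP-D3/TZVP in the gas phase (above the reactant as the data set optimised it on its own) came out 13.2 kcal/mol too low. Comparing the two sides, the calculation gives a reaction energy of 23.4 kcal/mol in electronic energy at B3LYP-D3/TZVP in the gas phase (between the molecules of the two sides, each as the data set optimised it on its own). For the back reaction, in which the two products join to the six-membered ring, it gives a 47.9 kcal/mol reverse barrier in electronic energy at B3LYP-D3/TZVP in the gas phase (above the separate products, each as the data set optimised it on its own).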